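Let us begin with what the forecaster could see: the structures, the bonds that change, the level, the medium and what was asked. It could see no number of the calculation, neither an energy nor a distance. Here is the step on the board: `COC[NH2+:5][BH3-:6].COCC[CH:3]=[O:8]>>COC[NH:5][BH2:6].COCC[CH2:3][OH:8]`. The step drawn here, read from left to right, is a transfer of two hydrogens from an amine borane to a carbonyl group. Partner A is `[BH3-:6][NH2+:5]COC`, which bears H6, H5, N5 and B6, and partner B is `COCC[CH:3]=[O:8]`, which bears C3 and O8.

Reading the labels, N5 bears H5 and is bonded to B6, which bears H6. C3 and O8 are the carbon and oxygen of the aldehyde carbonyl group. Two bonds form, H5-O8 and H6-C3, and two break, H5-N5 and B6-H6. So H6 moves from boron to carbon, and H5 moves from nitrogen to oxygen.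

The forecaster pictured a cyclic transfer of both hydrogens in one movement. The forecaster reasoned that the hydrogen on boron is hydridic and that the hydrogen on nitrogen is protic. It reasoned that the transfer would be electronically matched. The forecaster thought the group on nitrogen would help the proton half of the transfer and would slightly reduce hydride donation from boron. The forecaster judged the aldehyde reasonably electrophilic. The forecaster reasoned that the barrier from the complex would mainly reflect lining up the ring and partially breaking two bonds at once. The forecaster guessed a single value for that barrier from these considerations. The forecaster expected hydride transfer from boron to reach the saddle with the hydrogen roughly midway. The forecaster guessed one distance each for B6-H6 and H6-C3. It expected a central transition state.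

Now we turn to the calculation, and the setting, unless another is named: free energy (harmonic, 1 atm), ωB97M-V/def2-TZVP//B3LYP-D3(BJ)/def2-SVP, the gas phase, with a barrier measured from the complex of the two partners. The path has a single stage, with a single imaginary frequency of 682i cm-1 at the saddle point. For the climb to that saddle point, the calculation gives a barrier that comes to 14.0 kcal/mol above the complex of the two partners, in free energy (harmonic, 1 atm) at ωB97M-V/def2-TZVP//B3LYP-D3(BJ)/def2-SVP in the gas phase. The blind forecast of 25.0 kcal/mol for the barrier in free energy (harmonic, 1 atm) above the complex of the two partners at ωB97M-V/def2-TZVP//B3LYP-D3(BJ)/def2-SVP in the gas phase lies 11.0 kcal/mol over the calculated value. The step as a whole carries a -19.9 kcal/mol reaction energy between the minima at the two ends of the path, in free energy (harmonic, 1 atm) at ωB97M-V/def2-TZVP//B3LYP-D3(BJ)/def2-SVP in the gas phase.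

Next we go to the board and write the distances beside the atoms. At boron the optimised structures have B6-H6 at 1.23 Å at the reactant end of the path and B6-H6 at 1.39 Å at the transition state. The forecast of 1.37 Å for B6-H6 is 0.02 Å shorter than the calculated value and counts as a hit. Moving across to the carbonyl carbon, we write down H6-C3 at 1.36 Å and H6-C3 at 1.11 Å at the product end of the path. For this contact, the blind forecast of 1.43 Å for H6-C3 at the transition state is 0.07 Å longer than the calculated value and counts as a hit. On nitrogen we find H5-N5 at 1.02 Å at the reactant end of the path and H5-N5 at 1.15 Å at the transition state. At the oxygen the computed geometries show H5-O8 at 1.38 Å and H5-O8 at 0.97 Å at the product end of the path.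

What about the electrons? One convention for the board: by bond order is meant the Wiberg bond order in the IAO basis, by charge the IAO charge, at B3LYP-D3(BJ)/def2-SVP. Partner A has given up 0.27 e of charge at the transition state, and partner B has taken up 0.27 e of charge at the transition state. The carbonyl oxygen carries -0.41 e on O8 at the reactant end of the path and -0.56 e on O8 at the transition state. Boron carries -0.36 e on B6 at the reactant end of the path and -0.16 e on B6 at the transition state. On the frontier orbitals, the gap from the HOMO of partner A to the LUMO of partner B at B3LYP-D3(BJ)/def2-SVP, 6.5 eV, is smaller than the gap from the HOMO of partner B to the LUMO of partner A at B3LYP-D3(BJ)/def2-SVP, 7.6 eV.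

What does it cost to bend the partners into this geometry? The price is this: the electronic distortion energy of partner A at B3LYP-D3(BJ)/def2-SVP in the gas phase, 21.9 kcal/mol, is larger than that of partner B, 17.7 kcal/mol. Against it stands an electronic interaction energy of -43.8 kcal/mol between the two distorted partners at the transition state at B3LYP-D3(BJ)/def2-SVP in the gas phase.

Finally, we ask what the bonds themselves are doing at the saddle point. The bond order of H5-O8 at the transition state, 0.29, is smaller than that of H6-C3, 0.45. The bond order of H5-N5 at the transition state, 0.59, is larger than that of B6-H6, 0.48. Among the heavy atoms we find a C3-O8 bond order of 1.36 at the transition state and a B6-N5 bond order of 0.92. Turning to progress, H6-C3 has covered 47% of the way to its product bond order, and B6-H6 has covered 50% of the way to its product bond order. On the other hydrogen, H5-O8 has covered 34% of the way to its product bond order, and H5-N5 has covered 34% of the way to its product bond order. On average the four forming and breaking bonds stand at 41% of their change in bond order. The blind forecast that the transition state would be central holds: this is a central transition state.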